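Let us stand where the forecaster stood, with its first look at the step on the board: `c1ccc(O[C:3]([CH:5]=[C:7]=[O:6])=[O:8])cc1.FC[CH:1]=[O:9]>>FC[C@@H:1]1[O:8][C:3](Oc2ccccc2)=[CH:5][C:7](=[O:6])[O:9]1`. The forecaster pictured the chain from O8 through C3 and C5 to C7 as a four-atom unit and the aldehyde carbon-oxygen double bond as the two-atom unit.

The step drawn here, read from left to right, is a [4+2] cycloaddition of an alpha-oxoketene with a carbonyl compound to a 1,3-dioxin-4-one. Partner A is `[O:6]=[C:7]=[CH:5][C:3](=[O:8])Oc1ccccc1`, which bears C3, C5, O6, C7 and O8, and partner B is `[O:9]=[CH:1]CF`, which bears C1 and O9.

We can read a good deal off the drawing before anyone reaches for a computer. The drawn product is a six-membered ring with two ring oxygens. O8-C1 and C7-O9 form, while C1-O9 drops to a single bond. Inside the four-atom chain, C3-C5 rises to a double bond, and O8-C3 and C5-C7 each drop to a single bond. The phenoxy group stays on C3, and the fluoromethyl group stays on C1.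

Now let us follow the forecaster's argument. The forecaster reasoned that C7 was strongly electrophilic and that the lone pairs of O9 could reach it in plane. It expected C7-O9 to be the closer of the two contacts at the saddle point. The forecaster judged O8 to be a weak nucleophile toward C1, and it expected O8-C1 to stay long. The phenoxy group on C3 was thought to keep O8 only moderately nucleophilic. The fluoromethyl group should pull both ways, and the forecaster argued that the net effect would be a slight rise in the barrier. The forecaster reasoned that in-plane lone-pair changes should cost less than those of a classical all-carbon cycloaddition. The transition state as a whole was expected to sit roughly midway between reactants and product.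

Now we turn to the calculation, and we take the saddle point first. The calculation locates it with a single imaginary frequency of 177i cm-1, and the path has a single stage. In that mode, O8-C1 makes up 42% of the stretching of the two forming bonds in the imaginary mode, and C7-O9 makes up 58% of the stretching of the two forming bonds in the imaginary mode.

Let us write the two contacts on the board one at a time. The optimised structure has O8-C1 at 2.10 Å at the transition state. The forecast of 2.35 Å for O8-C1 was 0.25 Å too long. The second contact comes out with C7-O9 at 1.95 Å. The forecast of 1.85 Å for C7-O9 was 0.10 Å too short, which counts as a hit.

What does it cost to reach this geometry? Barriers are counted from the complex of the two partners; unless something else is named they are given in electronic energy, in the gas phase, at PBE0-D3(BJ)/def2-TZVP//B3LYP-D3(BJ)/def2-SVP. Partner A carries an electronic distortion energy of partner A of 15.7 kcal/mol at B3LYP-D3(BJ)/def2-SVP in the gas phase. Partner B carries an electronic distortion energy of partner B of 2.8 kcal/mol at B3LYP-D3(BJ)/def2-SVP in the gas phase. Between them we find an electronic interaction energy of -19.3 kcal/mol between the two distorted partners at the transition state at B3LYP-D3(BJ)/def2-SVP in the gas phase.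

Now for the height of the climb: keeping the structures of the saddle point and of the minima on both sides as B3LYP-D3(BJ)/def2-SVP gave them, the barrier in electronic energy above the complex of the two partners in the gas phase is 8.0 kcal/mol at B3LYP-D3(BJ)/def2-SVP, 6.6 kcal/mol at PBE0-D3(BJ)/def2-SVP, 11.1 kcal/mol at ωB97M-V/def2-TZVP, 11.0 kcal/mol at ωB97X-D/def2-SVP and 7.9 kcal/mol at PBE0-D3(BJ)/def2-TZVP. The blind forecast of 14.0 kcal/mol for the barrier in electronic energy above the complex of the two partners at PBE0-D3(BJ)/def2-TZVP//B3LYP-D3(BJ)/def2-SVP in the gas phase was 6.1 kcal/mol too high. Across the whole step we have a reaction energy in electronic energy between the minima at the two ends of the path at PBE0-D3(BJ)/def2-TZVP//B3LYP-D3(BJ)/def2-SVP in the gas phase that comes to -18.6 kcal/mol.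

Which orbitals are on offer? Partner A has the HOMO of partner A at -6.7 eV at B3LYP-D3(BJ)/def2-SVP and the LUMO of partner A at -1.9 eV at B3LYP-D3(BJ)/def2-SVP. Partner B has the HOMO of partner B at -7.5 eV at B3LYP-D3(BJ)/def2-SVP and the LUMO of partner B at -1.3 eV at B3LYP-D3(BJ)/def2-SVP. Pairing them across the two molecules, the gap from the HOMO of partner A to the LUMO of partner B at B3LYP-D3(BJ)/def2-SVP, 5.4 eV, and the gap from the HOMO of partner B to the LUMO of partner A at B3LYP-D3(BJ)/def2-SVP, 5.6 eV, are about the same.

We need one convention on the board for the electrons. Bond orders are Wiberg bond orders in the IAO basis and charges are IAO charges, at B3LYP-D3(BJ)/def2-SVP. At the saddle point, partner A has taken up 0.08 e of charge at the transition state, and partner B has given up 0.08 e of charge at the transition state. We set one meeting atom beside itself along the path: O8 has a charge of -0.49 e on O8 at the reactant end of the path and a charge of -0.46 e on O8 at the transition state. Its new neighbour in the ring is C1, with a charge of 0.27 e on C1 at the reactant end of the path and a charge of 0.29 e on C1 at the transition state.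

Then the bonds themselves. The two new ones stand at an O8-C1 bond order of 0.21 and a C7-O9 bond order of 0.30. Inside partner A we find a C3-C5 bond order of 1.18, an O8-C3 bond order of 1.57 and a C5-C7 bond order of 1.45. Inside partner B we find a C1-O9 bond order of 1.64.

How far along the path does all this put the saddle point? O8-C1 has made 23% of its change in bond order, and C7-O9 has made 32% of its change in bond order. The two forming bonds have made 27% of their change in bond order on average. The blind forecast that the transition state would be central does not hold: this is an early transition state.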